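Look first at what sits on the reacting atoms. The five-membered ring of `CO[c:6]1[cH:9][cH:2]o[cH:8]1` has C2 and C8 on either side of the ring oxygen, and C6, next to C8, carries the methoxy group. In `FC(F)(F)[CH:1]=[O:7]` the trifluoromethyl group stands on C1, which is doubly bonded to O7. What has to happen to reach `CO[C:6]1=[CH:9][C@H:2]2O[C@@H:8]1[O:7][C@H:1]2C(F)(F)F`? C2-C1 forms and C8-O7 forms. C9-C6 rises to a double bond, while C2-C9, C6-C8 and C1-O7 each drop to a single bond. In the product C8 bears two oxygen atoms. The reacting atoms form a ring of six at the transition state, and the approach is endo.

How high would you put the climb from the drawings alone? The forecaster reasoned that the methoxy group pushes electron density toward C9 and C8, and that the trifluoromethyl group makes C1 strongly electrophilic. The forecaster judged this a well matched pair. Yet it reasoned that C1 joins the less activated end C2, and that the stabilisation of the ring must be given up, so the climb should stay costly. For the reaction energy the forecaster argued that a carbonyl partner should release less than an all-carbon one, but that this carbonyl would gladly become a single bond.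

Now you need a convention: what follows is electronic energy at ωB97M-V/def2-TZVP on geometries from B3LYP-D3(BJ)/def2-SVP in the gas phase wherever nothing else is named, with each barrier counted from the separated molecules. For this saddle point the calculation gives a barrier in electronic energy above the separated molecules at ωB97M-V/def2-TZVP//B3LYP-D3(BJ)/def2-SVP in the gas phase that comes to 12.6 kcal/mol. On the height of the climb, the blind forecast of 23.0 kcal/mol for the barrier in electronic energy above the separated molecules at ωB97M-V/def2-TZVP//B3LYP-D3(BJ)/def2-SVP in the gas phase lies 10.4 kcal/mol over the calculated value. The blind forecast of -7.0 kcal/mol for the reaction energy in electronic energy between the separate, relaxed molecules of the two sides at ωB97M-V/def2-TZVP//B3LYP-D3(BJ)/def2-SVP in the gas phase lies 4.5 kcal/mol over the calculated value.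

Is that number the barrier? It is one of several. Take the kinds of energy in turn: going from electronic energy to electronic energy with zero-point energy at B3LYP-D3(BJ)/def2-SVP in the gas phase raises the barrier, counted from the separated molecules, by 1.7 kcal/mol. Next, going from electronic energy to enthalpy at B3LYP-D3(BJ)/def2-SVP in the gas phase moves the barrier, counted from the separated molecules, by 0.9 kcal/mol, which counts as about the same. With the thermal and entropic terms included you arrive at a barrier in free energy (harmonic, 1 atm) above the separated molecules at ωB97M-V/def2-TZVP//B3LYP-D3(BJ)/def2-SVP in the gas phase that comes to 28.0 kcal/mol. Treat the low modes differently and you have a barrier in free energy (low modes after Grimme, 1 atm) above the separated molecules at ωB97M-V/def2-TZVP//B3LYP-D3(BJ)/def2-SVP in the gas phase that comes to 28.5 kcal/mol. The standard state of a free energy for dissolved species is a fixed reference concentration of each species, in place of the fixed reference pressure used for a gas. With that change the harmonic value becomes a barrier in free energy (harmonic, 1 M) above the separated molecules at ωB97M-V/def2-TZVP//B3LYP-D3(BJ)/def2-SVP in the gas phase that comes to 26.1 kcal/mol.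

What do other levels say of the same geometries? Here is the comparison: keeping the structures of the saddle point and of the minima on both sides as B3LYP-D3(BJ)/def2-SVP gave them, the barrier in electronic energy above the separated molecules in the gas phase is 9.7 kcal/mol at B3LYP-D3(BJ)/def2-SVP, 8.2 kcal/mol at B3LYP-D3(BJ)/6-31G(d), 11.5 kcal/mol at M06-2X/6-311+G(d,p), 11.4 kcal/mol at ωB97X-D/def2-SVP and 12.6 kcal/mol at ωB97M-V/def2-TZVP.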